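One bond has to be made and two have to be broken in `CC(=O)OC[CH2:1][S:4][S@@:8](C)=[O:9]>>CC(=O)OC[CH:1]=[S:4].C[S:8][OH:9]`: H1-O9 forms, and H1-C1 and S4-S8 break. As drawn, from left to right, this step is a syn elimination of a thiosulfinate over five centres, giving a thiocarbonyl compound and a sulfenic acid. The reactant `CC(=O)OC[CH2:1][S:4][S@@:8](C)=[O:9]` is a two-carbon chain that ends on one side in the oxygen of an acetate ester and on the other side in the sulfur-sulfur link. C1 is the chain carbon bonded to S4; it carries H1 and a second hydrogen, and its remaining neighbour is the methylene group that holds the ester oxygen. S4 has two neighbours, C1 and S8. S8 is a stereocentre as drawn, bearing a methyl group, S4 and O9. O9 is bonded to S8 alone. The reacting atoms H1, C1, S4, S8 and O9 form a ring of five atoms at the transition state. H1 passes from C1 to O9. The C1-S4 bond rises to a double bond, and the S8-O9 bond drops to a single bond. The product `CC(=O)OC[CH:1]=[S:4]` is the thiocarbonyl compound: C1 keeps one hydrogen, and S4 has C1 as its one neighbour. The other product, `C[S:8][OH:9]`, is the sulfenic acid, with the methyl group and O9 on S8 and the former H1 on O9. The two levels differ in how the energy is computed, not in the structures: the geometries are those of B3LYP-D3(BJ)/def2-SVP; the energies are electronic, in the gas phase; reaction energies are differences between the separate, relaxed molecules of the two sides. At B3LYP-D3(BJ)/def2-SVP this step's reaction energy is 20.4 kcal/mol; at B3LYP-D3(BJ)/def2-TZVP it is 26.0 kcal/mol, a shift of +5.6 kcal/mol. Among the 96 steps counted for this class, the median shift is +7.0 kcal/mol and eight of ten fall between +5.5 kcal/mol and +8.2 kcal/mol; this step is among those counted and lies inside that span. Given a further step of the class, add 7.0 kcal/mol to the value at B3LYP-D3(BJ)/def2-SVP, and the result estimates that step's reaction energy at B3LYP-D3(BJ)/def2-TZVP, allowing 1.5 kcal/mol (how far that span reaches from its median); it is the shift's spread that the margin measures: how near either level comes to the true value is another matter. Applied to this step, the rule turns 20.4 kcal/mol into 27.4 kcal/mol (plus 7.0 kcal/mol), where B3LYP-D3(BJ)/def2-TZVP gives 26.0 kcal/mol, 1.4 kcal/mol away, inside the margin; taken over unchanged, the value at B3LYP-D3(BJ)/def2-SVP would lie 5.6 kcal/mol from the one at B3LYP-D3(BJ)/def2-TZVP.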